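What happens to the bonds in `c1coc(-[c:4]2nc[cH:8][n:7][n:1]2)c1.COCC[C:3]#[CH:6]>>COCC[c:3]1[c:4](-c2ccco2)nc[cH:8][cH:6]1.[N:7]#[N:1]`, how far does the barrier move between two kinds of calculation, and what can I allow for on a next step of the same class?

Start with the bonds, read from the labels: C4-C3 and C8-C6 form, while C4-N1 and N7-C8 break. As drawn, from left to right, this step is a Diels-Alder reaction of a triazine or pyridazine with an alkyne in which dinitrogen leaves in the same kinetic step. From the saddle point the path followed at this level leads down to the aromatic ring and dinitrogen and passes the bicyclic adduct's geometry without stopping at a minimum.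

Now the molecules. The triazine `c1coc(-[c:4]2nc[cH:8][n:7][n:1]2)c1` is a six-membered ring of three nitrogens and three carbons, in which N1 and N7 are directly bonded. C4 stands between N1 and the third ring nitrogen, which carries no label, and it bears a furan ring, attached through a furan carbon next to the oxygen. C8 is bonded to N7 and to an unlabelled ring carbon, and each of these two carbons bears a hydrogen. The alkyne `[CH:6]#[C:3]CCOC` has its triple bond between C3 and C6. C6 is the terminal carbon and bears a hydrogen, while C3 bears a two-carbon chain ending in a methoxy group.

What is new in `COCC[c:3]1[cH:6][cH:8]cn[c:4]1-c1ccco1` is a pyridine ring made of C3, C4, the unlabelled nitrogen, the unlabelled carbon, C8 and C6. C4, with the furan ring, is now bonded to C3, with the methoxyethyl chain, and C6 and C8, each with its hydrogen, are now bonded to each other. N1 and N7 leave as `N#N`, joined by a triple bond.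

Gas phase, electronic energies, barriers from the separated molecules; the geometries come from B3LYP-D3(BJ)/def2-SVP. -11.2 kcal/mol: by so much this step's barrier moves from B3LYP/def2-SVP, 31.0 kcal/mol, to B3LYP-D3(BJ)/def2-SVP, 19.8 kcal/mol. In its class 296 steps are computed alike, median move -10.0 kcal/mol; between -11.9 kcal/mol and -8.5 kcal/mol fall eight of ten moves: this step lies inside that span. What carries over to a next step computed alike is the barrier at B3LYP/def2-SVP plus the class's median, with an allowance of 1.9 kcal/mol, as an estimate of the barrier at B3LYP-D3(BJ)/def2-SVP: eight of ten or more of the steps counted came within the allowance. The bare distance between this step's two barriers is 11.2 kcal/mol; the class's median added gives a sum of 21.0 kcal/mol, 1.2 kcal/mol away: within the allowance. This step is itself among the 296 steps counted.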